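`CCC(=O)[C@@:6]1(CC)[CH2:9][C:2](=O)[O:3]1`

Start with what the drawing alone can vouch for. C6 is a quaternary carbon that carries an ethyl group and a propanoyl group, and it is bonded to the ring oxygen O3 and to the ring methylene carbon C9. C9 bears its two hydrogens and links C6 to C2. C2 is the ester carbon, with one oxygen outside the ring as a carbonyl oxygen and O3 as its second oxygen. The reactant holds one ring, and that ring has four members. Written out, the step is `CCC(=O)[C@@:6]1(CC)[CH2:9][C:2](=O)[O:3]1>>CCC(=O)[C:6](CC)=[O:3].O=[C:2]=[CH2:9]`. The step drawn here, read from left to right, is a [2+2] cycloreversion of a beta-lactone to a ketene and a carbonyl compound.

What does the drawing demand? C9-C6 breaks, and O3-C2 breaks. C9-C2 rises to a double bond in the ketene. C6-O3 rises to a double bond in the other product, with the propanoyl group and the ethyl chain still on C6. That much is bookkeeping. The drawing leaves open how high the path climbs, where its top lies, whether anything stands between the two ends, and in what sequence the changes run.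

Here is what one would expect from the structures alone. The forecaster reasoned that the four-membered ring would favour opening. It argued that the price would be paid in two ordinary single bonds broken and two new pi bonds built. The ethyl group on C6 should help by stabilising partial positive charge there, while the propanoyl group on the same carbon should work against that. The forecaster concluded that these effects would yield one definite figure for the barrier. The forecaster reasoned that C9-C6 would stretch first because it was the weaker and more polarizable bond. O3-C2 should come behind it because it would keep partial ester character until late. The forecaster judged that the transition state would sit centrally with neither product yet formed. It expected a single concerted stage with no intermediate.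

Each of those claims can be tested, but only against numbers whose meaning is clear. What exactly is being counted? The level is B3LYP-D3(BJ)/def2-SVP in the gas phase and the energies are given in electronic energy, unless something else is named; a barrier is counted from the minimum at the reactant end of the path. Bond orders are Wiberg bond orders in the IAO basis and charges are IAO charges.

Which atoms deserve watching? The two ring bonds that break are C9-C6 and O3-C2, and a sceptic wants a length and a bond order for each at a named place on the path. Take a place on the climb. 24% into the stretch of the path in which the bonds change, the electronic energy at B3LYP-D3(BJ)/def2-SVP in the gas phase stands at 32.3 kcal/mol above the minimum at the reactant end of the path; C9-C6 is 1.91 Å long (bond order 0.79), O3-C2 is 1.43 Å long (0.90).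

A single point on the climb leaves the top of the path unknown. Where does that top lie? The transition state lies at 62% of the stretch of the path in which the bonds change. And how high is it? The calculation gives a barrier in electronic energy above the minimum at the reactant end of the path at B3LYP-D3(BJ)/def2-SVP in the gas phase that comes to 52.6 kcal/mol. Beside it stands a barrier in electronic energy above the minimum at the reactant end of the path at ωB97M-V/def2-TZVP//B3LYP-D3(BJ)/def2-SVP in the gas phase that comes to 58.2 kcal/mol.

Two claims can now be checked. For the height: the blind forecast of 40.0 kcal/mol for the barrier in electronic energy above the minimum at the reactant end of the path at B3LYP-D3(BJ)/def2-SVP in the gas phase came out 12.6 kcal/mol too low. The place of the saddle point needs its own check, and here it is: the blind forecast that the transition state would be central does not hold: judged by how far the bond changes have come, the transition state is late.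

Now the harder question, the one a drawing can never answer. Do the two ring bonds change one after the other, or in one motion? Each bond has to be followed along the path on its own scale. C9-C6 reaches half of its change at 51% of the stretch of the path in which the bonds change, and O3-C2 reaches half of its change at 59% of that stretch. On the sequence itself, the blind forecast that C9-C6 would change before O3-C2 along the path has the numbers leaning in its favour: they put C9-C6 ahead, though not by enough on every measure for a firm call.

Is there any resting place between the two ends? The forecast that the path would run in one stage holds: the path runs in one stage.

One thing remains to be looked at: the two ring bonds beyond the top of the path, and the energy that stands there. 75% into the stretch of the path in which the bonds change, the electronic energy at B3LYP-D3(BJ)/def2-SVP in the gas phase stands at 49.5 kcal/mol above the minimum at the reactant end of the path; C9-C6 is 2.45 Å long (bond order 0.15), O3-C2 is 1.92 Å long (0.26). The point at 75% of that stretch is not the path's end: its energy stands 23.4 kcal/mol above the minimum at the product end of the path. The step as a whole comes to a reaction energy of 26.1 kcal/mol in electronic energy between the minima at the two ends of the path at B3LYP-D3(BJ)/def2-SVP in the gas phase.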